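Which groups sit on the reacting atoms of `[CH:8]#[N+:2][O-:1].FC(F)[C:6](C(F)(F)F)=[O:3]>>FC(F)[C@:6]1(C(F)(F)F)[O:1][N:2]=[CH:8][O:3]1`? In the ketone `[O:3]=[C:6](C(F)F)C(F)(F)F`, the carbonyl carbon C6 bears a trifluoromethyl group and a difluoromethyl group, and its oxygen O3 carries nothing further. In the nitrile oxide `[CH:8]#[N+:2][O-:1]`, the end carbon C8 bears one hydrogen and a triple bond to N2, N2 carries the formal positive charge, and the end oxygen O1 carries the formal negative charge.

The step drawn here, read from left to right, is a 1,3-dipolar cycloaddition of a nitrile oxide to a carbonyl group.

Which new bonds does the drawing ask for? Two bonds form: C8-O3 joins the end carbon of the nitrile oxide to the carbonyl oxygen, and O1-C6 joins the end oxygen to the carbonyl carbon.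

What becomes of the multiple bonds at these atoms? O3-C6 drops to a single bond, and C8-N2 is drawn as a double bond in the product `FC(F)[C@@]1(C(F)(F)F)OC=NO1`.

What does that product look like? Its ring has five atoms, running C6, O1, N2, C8, O3 and back to C6. C6 now bears four different groups, and the product is drawn with one configuration at that centre. The formal charges on N2 and O1 are gone.

The barriers told here are electronic energies, all at B3LYP-D3(BJ)/def2-SVP; barriers are heights above the separated molecules; every structure stays as optimised in the gas phase; a solvent model changes the energy alone.

The barrier of this step is 5.6 kcal/mol in the gas phase, 7.9 kcal/mol in a conductor-like polarizable continuum model of acetonitrile, a shift of +2.3 kcal/mol with the change of medium.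

Looking at all 72 counted steps of this class, the median shift of the barrier is +2.8 kcal/mol; eight of ten lie between +2.3 kcal/mol and +3.5 kcal/mol; this step, itself counted, lies at the lower edge of that span.

Turning to a further step of this class, to get the barrier in the conductor-like model of acetonitrile, add 2.8 kcal/mol to the one in the gas phase, plus or minus 0.7 kcal/mol, the span's greatest distance from the median; the margin tells how well the one medium's barrier can stand in for the other's, nothing on the continuum model's accuracy.

Worked through for this step, 5.6 kcal/mol plus 2.8 kcal/mol equals 8.4 kcal/mol; computed in the conductor-like model of acetonitrile, the barrier is 7.9 kcal/mol, so that 0.5 kcal/mol lies between the two, inside the margin; the barrier in the gas phase, left as it is, lies 2.3 kcal/mol from the value computed in the conductor-like model of acetonitrile.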